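`C=CC[N+:5](=[CH2:8])[O-:9].C[C:1](C(F)(F)F)=[CH2:6]>>C=CC[N:5]1[CH2:8][CH2:6][C@@:1](C)(C(F)(F)F)[O:9]1`

`C=CC[N+:5](=[CH2:8])[O-:9].CO[C:1](C)=[CH2:6]>>C=CC[N:5]1[CH2:8][CH2:6][C@@:1](C)(OC)[O:9]1`

The two reactions drawn here belong to one class: read from left to right, each is a 1,3-dipolar cycloaddition of a nitrone to an alkene.

Both the trifluoromethyl member and the methoxy member start from one and the same nitrone: N5 carries a positive charge and an allyl group, is double-bonded to the methylene carbon C8, and holds O9, which carries the negative charge. The two alkene partners share a frame as well: a methylene end, C6, is double-bonded to C1, and C1 bears a methyl group. In both reactions two bonds form, C8-C6 and O9-C1. C8-N5 drops to a single bond, and C6-C1 drops to a single bond. The allyl group on N5 keeps its own double bond and takes no part in the drawn change. The one group that differs is the other substituent on C1: a trifluoromethyl group in the trifluoromethyl member, and a methoxy group, bound through its oxygen, in the methoxy member. That group sits directly on a reacting atom, C1, where the new bond to O9 closes. Each product is a neutral, saturated five-membered ring of N5, C8, C6, C1 and O9, with the allyl group on N5. In the ring, C1 holds four substituents: O9, C6, the methyl group and the group that differs.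

Both members' barriers are counted from the separated molecules; all barriers here are electronic energies from one level, B3LYP-D3(BJ)/def2-SVP; the geometries come from the gas phase for both media; which barrier is the lower is said only for gaps over 1.0 kcal/mol. The members are compared by their endo transition states, and the exo ones are left out. Endo and exo go by the alkene's methyl group here, and not by its trifluoromethyl or ether group.

In the gas phase one finds a barrier of 6.1 kcal/mol for the trifluoromethyl member and of 7.9 kcal/mol for the methoxy member: the trifluoromethyl member has the lower barrier, by 1.8 kcal/mol.

The trifluoromethyl member comes to a barrier of 7.8 kcal/mol in a conductor-like polarizable continuum model of acetonitrile, the methoxy member to one of 11.1 kcal/mol; between the two lies a gap of 3.3 kcal/mol, the trifluoromethyl member being the lower.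

Between the gas phase and the conductor-like model of acetonitrile the two barriers move by +1.7 kcal/mol (the trifluoromethyl member) and +3.2 kcal/mol (the methoxy member); the methoxy member's barrier less the trifluoromethyl member's makes a gap of +1.8 kcal/mol before the change and of +3.3 kcal/mol after, a move of 1.5 kcal/mol.

Over 211 counted pairs, made of 286 reactions of this class, a single barrier moves by a median of 3.0 kcal/mol, the gap of a pair by a median of 0.5 kcal/mol, signs left aside; eight of ten gaps stay within 1.0 kcal/mol; the order that is called in the gas phase, in 136 pairs, stands in the conductor-like model of acetonitrile in 115, is turned round in 2 and is too close to call in 19; the count takes in this pair too.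

Where a further pair of the class comes in, the gap in the conductor-like model of acetonitrile is estimated as the gap in the gas phase, plus or minus 1.0 kcal/mol in eight cases of ten; against a gap's 0.5 kcal/mol, a barrier's own median move is 3.0 kcal/mol: twice as much or more; these numbers are on the change of medium alone, not on how true the continuum model is.

For this pair the gap's move is 1.5 kcal/mol: beyond the 1.0 kcal/mol that covers eight cases of ten; the trifluoromethyl member has the lower barrier in the gas phase and in the conductor-like model of acetonitrile alike: the order holds.

How often such an estimate holds was counted on some computed cases of the class; for further cases it may hold less often.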